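Let us put the step on the board and take our time with it: `C[Si](C)(C)C[N:4]=[N+:8]=[N-:3].O=C[CH:5]=[CH2:1]>>C[Si](C)(C)C[N:4]1[N:8]=[N:3][C@@H:5](C=O)[CH2:1]1`. The step drawn here, read from left to right, is a 1,3-dipolar cycloaddition of an azide to an alkene. Partner A is `C[Si](C)(C)C[N:4]=[N+:8]=[N-:3]`, which bears N3, N4 and N8, and partner B is `[CH2:1]=[CH:5]C=O`, which bears C1 and C5.

The forecaster thought of the aldehyde group on C5 as the place to start: it reasoned that conjugation should lower the acceptor orbital of the alkene. Let us read the board with that in mind. N4 carries the silylmethyl group, N3 is the terminal nitrogen of the chain, and N8 stands in the middle. C5 carries the aldehyde group and C1 is the methylene end. N4-C1 forms and N3-C5 forms, so a five-membered ring closes from N4, N8, N3, C5 and C1. In the drawing N4-N8 drops to a single bond and C1-C5 drops to a single bond. The ring keeps a double bond between N8 and N3, and the formal charges on N8 and N3 are gone. The path we follow is s-cis: the carbonyl group on C5 has its oxygen on the same side of its bond to C5 as the double bond C1-C5.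

The forecaster expected the azide's donor orbital and that lowered acceptor orbital to control the step. It reasoned that charge passing from the azide into the alkene should gather at C5. The forecaster argued that the silylmethyl group on N4 should slow bond formation at that end. The forecaster concluded that N3-C5 should be shorter than N4-C1 at the transition state. It reasoned that the s-cis path should keep the aldehyde in full conjugation there. The forecaster judged that an activated alkene should ease the climb for an azide, and that more strongly activated partners should have an easier climb still. The forecaster reasoned that an exothermic reaction should reach its transition state early on the path. It expected both forming bonds to stand well beyond their final lengths at that point.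

Now we turn to the calculation and start with the shape of the path. The transition state carries a single imaginary frequency of 415i cm-1, and along the path the bonds change in one stage. What motion is that mode? N4-C1 makes up 64% of the stretching of the two forming bonds in the imaginary mode, and N3-C5 makes up 36% of the stretching of the two forming bonds in the imaginary mode.

How long are the forming bonds? Take the end that carries the silylmethyl group. The optimised structure has an N4-C1 distance of 1.98 Å at the transition state. The forecast of 2.32 Å for N4-C1 proved 0.34 Å too long. At the aldehyde end we read an N3-C5 distance of 2.35 Å. The forecast of 2.12 Å for N3-C5 proved 0.23 Å too short. Setting the two side by side, N3-C5 at the transition state, 2.35 Å, is longer than N4-C1, 1.98 Å. For scale, the path ends with an N4-C1 distance of 1.46 Å at the product end of the path and an N3-C5 distance of 1.51 Å.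

Distances give us one measure, and we want a second one on the board. By bond order is meant the Wiberg bond order in the IAO basis, by charge the IAO charge, at B3LYP-D3(BJ)/def2-SVP. The forming bonds stand at an N4-C1 bond order of 0.43 at the transition state and an N3-C5 bond order of 0.26. Beside them stand an N4-N8 bond order of 1.44, a C1-C5 bond order of 1.46 and an N8-N3 bond order of 2.13. How far along are we, then? N4-C1 has made 44% of its change in bond order, and N3-C5 has made 27% of its change in bond order. On average the two forming bonds stand at 36% of their change in bond order, with a synchronicity of 0.76 at the transition state. The blind forecast that the transition state would be early holds: the transition state is early.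

We can also ask what passes between the two molecules. Partner A has given up 0.10 e of charge at the transition state, and partner B has taken up 0.10 e of charge at the transition state. On the frontier orbitals of the separate partners, the gap from the HOMO of partner B to the LUMO of partner A at B3LYP-D3(BJ)/def2-SVP, 6.5 eV, is larger than the gap from the HOMO of partner A to the LUMO of partner B at B3LYP-D3(BJ)/def2-SVP, 4.4 eV.

That leaves the energy, and we need its convention written up. Here the level is ωB97M-V/def2-TZVP//B3LYP-D3(BJ)/def2-SVP in the gas phase, energies are told in electronic energy and a barrier is measured from the separated molecules, save where something else is named. The overall step comes to a reaction energy of -30.0 kcal/mol between the separate, relaxed molecules of the two sides, in electronic energy at ωB97M-V/def2-TZVP//B3LYP-D3(BJ)/def2-SVP in the gas phase.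

Continuum media come next, one model after the other. The barrier, counted from the separated molecules, rises by 2.5 kcal/mol on the way from the gas phase into a conductor-like polarizable continuum model of acetonitrile, at B3LYP-D3(BJ)/def2-SVP, in electronic energy. Next, the barrier, counted from the separated molecules, rises by 1.2 kcal/mol on the way from the gas phase into the SMD (solvation model based on density) continuum model of acetonitrile, at B3LYP-D3(BJ)/def2-SVP, in electronic energy. Then the barrier, counted from the separated molecules, rises by 1.4 kcal/mol on the way from the gas phase into a conductor-like polarizable continuum model of toluene, at B3LYP-D3(BJ)/def2-SVP, in electronic energy. And the barrier, counted from the separated molecules, moves by 0.5 kcal/mol on the way from the gas phase into the SMD (solvation model based on density) continuum model of toluene, at B3LYP-D3(BJ)/def2-SVP, in electronic energy: the two values count as about the same.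

Now the climb itself, functional by functional: the barrier in electronic energy above the separated molecules in the gas phase, always with the saddle point and the minima on both sides as optimised at B3LYP-D3(BJ)/def2-SVP, comes to 5.4 kcal/mol at B3LYP-D3(BJ)/def2-SVP, 13.8 kcal/mol at B3LYP/6-31G(d), 5.0 kcal/mol at PBE0-D3(BJ)/def2-SVP, 12.1 kcal/mol at ωB97X-D/6-311+G(d,p) and 13.0 kcal/mol at ωB97M-V/def2-TZVP. The blind forecast of 15.5 kcal/mol for the barrier in electronic energy above the separated molecules at ωB97M-V/def2-TZVP//B3LYP-D3(BJ)/def2-SVP in the gas phase proved 2.5 kcal/mol too high.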